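The forecaster had the two structures in front of it, together with the bonds that change, the level and the medium, and it had no number from the calculation: no length, no energy, no bond order. So what can anyone read off the drawing? The step as drawn is `C=C(C(N)=O)/[CH:8]=[CH:6]\[CH:2]=[CH:4]/[CH3:9]>>C=C(C(N)=O)[CH2:8]/[CH:6]=[CH:2]\[CH:4]=[CH2:9]`. As drawn, from left to right, this step is a [1,5]-sigmatropic hydrogen shift.

H9 sits on C9, the methyl carbon at one end of the chain of C9, C4, C2, C6 and C8. C8, at the other end of that chain, is joined to the carbon that bears the amide group and a terminal methylene. H9-C9 breaks and H9-C8 forms. C9-C4 and C2-C6 rise to double bonds, while C4-C2 and C6-C8 drop to single bonds. What the drawing leaves open is where the hydrogen stands at the saddle point, and how much energy that point costs.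

The forecaster reasoned that the cis arrangement at C4-C2 would bring C9 and C8 to the same side of the chain. It reasoned that H9 would then be shared nearly symmetrically between C9 and C8, and that the transition state should be central. The forecaster expected both carbon-hydrogen distances at the transition state to be stretched into one common range. The forecaster judged C8 to be the more substituted end, and it expected the forming bond to C8 to be a little longer than the breaking bond to C9. The forecaster thought that a strong carbon-hydrogen bond would have to weaken on the way up, and it thought that the cyclic array would add to the cost. The amide group should lower the barrier only slightly.

What has to be established first? Whether the motion at the saddle point really belongs to the hydrogen. The optimised structure has a single imaginary frequency of 1531i cm-1. Of the stretching of the two forming and breaking bonds in the imaginary mode, H9-C8 makes up 51%.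

Now the distances, one bond at a time. For the bond that breaks, the calculation pairs H9-C9 at 1.10 Å at the reactant end of the path with H9-C9 at 1.43 Å at the transition state. The forecast of 1.40 Å for H9-C9 proved 0.03 Å too short, which counts as a hit. For the bond that forms, the corresponding pair is H9-C8 at 1.10 Å at the product end of the path and H9-C8 at 1.46 Å at the transition state. The forecast of 1.45 Å for H9-C8 proved 0.01 Å too short, which counts as a hit.

What does all this cost in energy? The level is ωB97M-V/def2-TZVP//B3LYP-D3(BJ)/def2-SVP in the gas phase, the energies are given in enthalpy and a barrier is counted from the reactant at its lowest located minimum, unless something else is named. Between the two ends of the path the calculation has a reaction energy of 1.7 kcal/mol at ωB97M-V/def2-TZVP//B3LYP-D3(BJ)/def2-SVP in the gas phase, in enthalpy, between the reactant and the product, each at its lowest located minimum. The height of the saddle point is the harder question for a sceptic. Does that height hang on the choice of method? With the saddle point and the minima on both sides kept as optimised at B3LYP-D3(BJ)/def2-SVP, the barrier in enthalpy above the reactant at its lowest located minimum in the gas phase comes to 33.9 kcal/mol at B3LYP-D3(BJ)/def2-SVP, 36.9 kcal/mol at M06-2X/def2-TZVP, 32.2 kcal/mol at PBE0-D3(BJ)/def2-SVP, 36.7 kcal/mol at ωB97X-D/def2-TZVP and 36.6 kcal/mol at ωB97M-V/def2-TZVP. The blind forecast of 35.0 kcal/mol for the barrier in enthalpy above the reactant at its lowest located minimum at ωB97M-V/def2-TZVP//B3LYP-D3(BJ)/def2-SVP in the gas phase proved 1.6 kcal/mol too low, which counts as a hit.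

Does a surrounding continuum move that height? For the polar medium, the barrier, counted from the reactant at its lowest located minimum, moves by 0.0 kcal/mol on the way from the gas phase into the SMD (solvation model based on density) continuum model of acetonitrile, at B3LYP-D3(BJ)/def2-SVP, in electronic energy: the two values count as about the same. For the nonpolar one, the barrier, counted from the reactant at its lowest located minimum, moves by 0.2 kcal/mol on the way from the gas phase into the SMD (solvation model based on density) continuum model of toluene, at B3LYP-D3(BJ)/def2-SVP, in electronic energy: the two values count as about the same.

That leaves the electrons, and the terms need fixing before anything is said of them: by bond order is meant the Wiberg bond order in the IAO basis, by charge the IAO charge, at B3LYP-D3(BJ)/def2-SVP. Does charge travel with the hydrogen? On the migrating atom the calculation sets a charge of 0.15 e on H9 at the reactant end of the path beside a charge of 0.15 e on H9 at the transition state. The carbon that gives it up shows a charge of -0.39 e on C9 at the reactant end of the path and a charge of -0.34 e on C9 at the transition state. The carbon that takes it shows a charge of -0.14 e on C8 at the reactant end of the path and a charge of -0.21 e on C8 at the transition state.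

What do the bonds themselves look like at the saddle point? Around the hydrogen stand a bond order of 0.46 for H9-C9 and a bond order of 0.43 for H9-C8. Along the chain the calculation has a bond order of 1.43 for C9-C4 and a bond order of 1.53 for C2-C6. Beside them stand a bond order of 1.39 for C4-C2 and a bond order of 1.29 for C6-C8.

How does the change unfold along the path? Along the path the bonds change in one stage, and along the path H9-C9 and H9-C8 change together. How far have the bonds to hydrogen come at the saddle point? H9-C9 stands at 52% of its change in bond order at the transition state, and H9-C8 stands at 47% of its change in bond order. The two forming and breaking bonds have made 49% of their change in bond order on average.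

Where, then, does the saddle point stand on the path? The blind forecast that the transition state would be central holds: the transition state is central.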